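`N#CC/[CH:1]=[S+:4]/[O-:7].C[C:8]#[C:5]Br>>C[C:8]1=[C:5](Br)[C@H:1](CC#N)[S:4][O:7]1`

`N#CC/[CH:1]=[S+:4]/[O-:7].C[C:8]#[C:5]c1ccoc1>>C[C:8]1=[C:5](c2ccoc2)[C@@H:1](CC#N)[S:4][O:7]1`

Each of the two reactions drawn here, read from left to right, is a 1,3-dipolar cycloaddition of a sulfine (a thiocarbonyl oxide) to an alkyne.

Same in both the bromo member and the 3-furyl member: the sulfine, a chain of C1, S4 and O7, with C1 doubly bonded to S4, a formal plus charge on S4 and a formal minus charge on O7. C1 carries one hydrogen and a cyanomethyl group, and that group takes no part in the bond changes as drawn. The other partner is an alkyne each time, with C5 and C8 as its triply bonded carbons and a methyl group on C8. Two bonds form: C1-C5 and O7-C8. No bond is drawn as breaking. C1-S4 drops to a single bond, and C5-C8 drops to a double bond. The one group that changes sits on C5: a bromine atom in the bromo member, a furan ring joined through its carbon as the 3-furyl group in the 3-furyl member. C5 takes the new bond C1-C5, so the changed group stands directly on a reacting atom. Each product is a neutral five-membered ring running C1, S4, O7, C8, C5, with the double bond between C5 and C8, the methyl group on C8, the changed group on C5 and the cyanomethyl group on C1.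

A gap is called only where it is larger than 1.0 kcal/mol; electronic energy and the gas phase hold for every barrier here; both members' barriers are counted from the separated molecules; both levels are asked on one set of geometries, optimised at B3LYP-D3(BJ)/def2-SVP.

For the bromo member the barrier at B3LYP-D3(BJ)/def2-SVP is 8.3 kcal/mol, for the 3-furyl member it is 9.5 kcal/mol; the gap is 1.2 kcal/mol, and the lower barrier is the bromo member's.

At B3LYP-D3(BJ)/def2-TZVP the calculation gives 15.2 kcal/mol for the bromo member and 16.9 kcal/mol for the 3-furyl member; the gap is 1.7 kcal/mol, and the lower barrier is the bromo member's.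

From B3LYP-D3(BJ)/def2-SVP to B3LYP-D3(BJ)/def2-TZVP the bromo member's barrier moves by +6.9 kcal/mol and the 3-furyl member's by +7.4 kcal/mol; with its sign, as the 3-furyl member's barrier less the bromo member's, the gap reads +1.2 kcal/mol and then +1.7 kcal/mol: a move of 0.5 kcal/mol.

Across 562 counted pairs of 457 reactions in this class, the median size of a barrier's move is 8.1 kcal/mol, that of a gap's move 0.6 kcal/mol; 1.0 kcal/mol or less holds for eight of ten gaps; of the 276 pairs whose gap is called at B3LYP-D3(BJ)/def2-SVP, the order is kept at B3LYP-D3(BJ)/def2-TZVP by 217, turned round by none and too close to call for 59; the count holds this pair too.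

For a further pair of this class, the gap at B3LYP-D3(BJ)/def2-SVP carries over to B3LYP-D3(BJ)/def2-TZVP as it is, within 1.0 kcal/mol in eight cases of ten; a single barrier is another matter: its median move, 8.1 kcal/mol, is at least twice the gap's, 0.6 kcal/mol; what is counted is how the change of level carries through a pair, not the error of either level.

With 0.5 kcal/mol, the move of this pair's gap lies within the 1.0 kcal/mol that eight of ten keep; the bromo member has the lower barrier at B3LYP-D3(BJ)/def2-SVP and at B3LYP-D3(BJ)/def2-TZVP alike: the order holds.

How often such an estimate holds was counted on some computed cases of the class; for further cases it may hold less often.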